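Reading the groups off `[H]/N=[C:8](\[N:1]=[C:7](\C)CC)[O:2]C>>CC[C:7](C)([N:1]=[C:8]=N)[O:2]C`, C7 carries a methyl group and an ethyl group and is double-bonded to N1, and no oxygen sits on it. C8, the other neighbour of N1, carries the methoxy group through O2, and it is also double-bonded to a nitrogen that bears one hydrogen. N1 links the two carbons, with a double bond to C7 on one side and a single bond to C8 on the other. The whole molecule is an open chain, and the step takes this one molecule to one isomer, with no second partner.

Its class: steps of two public data sets, computed anew, in which bonds between the same elements form, break and change their order in the same pattern.

The methoxy group changes carbons in this step, from C8 to C7, across N1. The C8-O2 bond breaks and the C7-O2 bond forms. O2 keeps its methyl group, so the oxygen has two carbon neighbours on both sides of the reaction, and the one that changes is the carbon of the chain. C7-N1 drops to a single bond, and C8-N1 rises to a double bond. N1 stays bonded to both carbons. The methyl and ethyl groups stay on C7, and the hydrogen stays on its nitrogen. At the saddle point the reacting atoms form a ring of four atoms: C7, N1, C8 and O2. New in the product is a C7 holding four different groups, namely methyl, ethyl, methoxy and N1, and a C8 with two neighbours, both nitrogen, each joined to it by a double bond.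

On geometries from B3LYP-D3(BJ)/def2-SVP throughout: electronic energies in the gas phase, with barriers from the minimum at the reactant end of the path. At B3LYP/def2-SVP this step's barrier is 50.6 kcal/mol, at B3LYP-D3(BJ)/def2-SVP 49.4 kcal/mol: a move by -1.2 kcal/mol. Eight of ten of the 72 steps of its class computed alike show a move between -1.3 kcal/mol and -0.2 kcal/mol, with a median of -0.7 kcal/mol: this step lies inside that span. For a next step of this class computed alike: add the class's median to the barrier at B3LYP/def2-SVP and allow for 0.6 kcal/mol: in eight of ten or more of these steps the sum lay that near the barrier at B3LYP-D3(BJ)/def2-SVP. For this step too the sum came within the allowance: 49.9 kcal/mol, 0.5 kcal/mol from its barrier at B3LYP-D3(BJ)/def2-SVP; with nothing added the two barriers lie 1.2 kcal/mol apart; this step is itself among the 72 steps counted.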